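At first sight the forecaster judged that everything should hinge on one feature of the drawing: the bridge of two nitrogens. The step in question is `COC(=O)[C@@:1]12[N:2]=[N:6][C@@H:5]([N:11]=[N:3]1)[C:7](C)=[C:8]2CO>>COC(=O)[c:1]1[n:2][n:6][cH:5][c:7](C)[c:8]1CO.[N:11]#[N:3]`.

As drawn, from left to right, this step is a retro-Diels-Alder loss of dinitrogen from the bicyclic adduct of an azine and an alkyne.

A synthetic chemist reads the drawing from its two bridgeheads. C1 carries the ester group and C5 carries a hydrogen. N3 and N11 form one bridge between these carbons, N2 and N6 a second, and C8 and C7 a third. Each bridge holds a double bond. The methyl group sits on C7 and the hydroxymethyl group on C8. Two bonds break as drawn: C1-N3 and N11-C5. N3 and N11 leave as `N#N`. The ring left behind is `COC(=O)c1nncc(C)c1CO`, with six atoms.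

The forecaster reasoned that dinitrogen, with its triple bond, should be a very good thing to lose. The forecaster argued that the ring left behind should also gain stabilization. Both points should make the step strongly downhill. It concluded that so downhill a step should have an early transition state, with the two breaking bonds only moderately stretched. The forecaster judged that the reactant was already a high-energy species. The forecaster assumed that the ester on C1 should help a little. The forecaster judged that these two points should settle the height of the free energy barrier. The forecaster thought that C1-N3 should stretch the more, since C1 was quaternary and carried the electron-withdrawing ester. It expected N11-C5 to stretch a little less at the bridgehead with the hydrogen.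

Now to the calculation, and to the two bonds that break. The path runs in one stage. The optimised reactant has a C1-N3 distance of 1.52 Å at the reactant end of the path, and the saddle point has a C1-N3 distance of 1.72 Å at the transition state. The forecast of 2.12 Å for C1-N3 was 0.40 Å too long. At the other bridgehead, the optimised reactant has an N11-C5 distance of 1.51 Å at the reactant end of the path, and the saddle point has an N11-C5 distance of 1.63 Å at the transition state. The forecast of 2.02 Å for N11-C5 was 0.39 Å too long.

Next comes the question a chemist puts to any reactant: how high is the climb to that saddle point? Unless something else is named, an energy here is a free energy (low modes after Grimme, 1 atm) at ωB97M-V/def2-TZVP on geometries from B3LYP-D3(BJ)/def2-SVP in the gas phase and a barrier is counted from the minimum at the reactant end of the path. For this reactant the calculation has a barrier that comes to 1.3 kcal/mol in free energy (low modes after Grimme, 1 atm) above the minimum at the reactant end of the path at ωB97M-V/def2-TZVP//B3LYP-D3(BJ)/def2-SVP in the gas phase. The blind forecast of 11.0 kcal/mol for the barrier in free energy (low modes after Grimme, 1 atm) above the minimum at the reactant end of the path at ωB97M-V/def2-TZVP//B3LYP-D3(BJ)/def2-SVP in the gas phase was 9.7 kcal/mol too high. Past the saddle point stand the two products, with a reaction energy of -70.4 kcal/mol in free energy (low modes after Grimme, 1 atm) between the minima at the two ends of the path at ωB97M-V/def2-TZVP//B3LYP-D3(BJ)/def2-SVP in the gas phase.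

What remains is the look of the saddle point itself, bond by bond. Charges are IAO charges and bond orders are Wiberg bond orders in the IAO basis, at B3LYP-D3(BJ)/def2-SVP. The two breaking bonds have a C1-N3 bond order of 0.68 at the transition state and an N11-C5 bond order of 0.76. The departing pair of nitrogens has an N3-N11 bond order of 2.18. Inside the ring, the two drawn double bonds have an N6-N2 bond order of 1.83 and a C8-C7 bond order of 1.69. On the side of the ester group, the saddle point has a C1-N2 bond order of 1.03 and a C1-C8 bond order of 1.06. On the side of the hydrogen, the saddle point has a C5-N6 bond order of 1.03 and a C5-C7 bond order of 1.05. C1-N3 has covered 25% of the way to its product bond order, and N11-C5 has covered 19% of the way to its product bond order. On average the two breaking bonds stand at 22% of their change in bond order, with a synchronicity of 0.84 at the transition state. The blind forecast that the transition state would be early holds: the saddle point is early.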